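In `CO[C@H:3]1[C:5](=O)[CH:1]=[C:6]1c1cccc([N+](=O)[O-])c1` a methoxy group and one hydrogen sit on C3, and C3 is the one stereocentre as drawn. Its neighbour C6 carries a phenyl ring with a nitro group in the meta position, while C1 bears one hydrogen and C5 is the carbonyl carbon. The ring has four members, with C3 bonded to C5 and to C6, C1 bonded to C5, and a double bond between C1 and C6.

What does the reaction do to this ring? The reaction as drawn is `CO[C@H:3]1[C:5](=O)[CH:1]=[C:6]1c1cccc([N+](=O)[O-])c1>>CO/[CH:3]=[C:6](\c1cccc([N+](=O)[O-])c1)[CH:1]=[C:5]=O`. On the right-hand side C3 and C5 no longer share a bond, and the carbons make an open chain running from C3 through C6 and C1 to C5.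

Which bonds change on the way across? C5-C3 breaks. C5-C1 rises to a double bond, C6-C3 rises to a double bond, and C1-C6 drops to a single bond. No bond forms between atoms that were apart, so the whole change is one bond lost and three changes of order along the bonds that remain.

What stands on the chain at the end? In `CO/[CH:3]=[C:6](/[CH:1]=[C:5]=O)c1cccc([N+](=O)[O-])c1` C5 is a ketene carbon, with double bonds to C1 and to its oxygen. C3 keeps the methoxy group and its hydrogen, is doubly bonded to C6 and is no longer a stereocentre. C6 keeps the nitrophenyl group and stays bonded to C1 through a single bond. The methoxy group and the nitrophenyl group stand at the two ends of the C6-C3 double bond, and neither group has changed within itself.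

How high is the saddle point between these two structures?

Energies are electronic, at B3LYP-D3(BJ)/def2-SVP; the barrier is counted from the minimum at the reactant end of the path; each number in a solvent rests on single points at the gas-phase geometries and is set against the gas phase; 0.5 kcal/mol or less counts as about the same. The calculation gives this ring opening a barrier of 21.2 kcal/mol in the gas phase. The bond that breaks in this step, C5-C3, joins the carbonyl carbon to the carbon bearing the methoxy group.

Acetonitrile raises the barrier by 1.1 kcal/mol in the conductor-like model and raises it by 1.4 kcal/mol in SMD. Toluene raises the barrier by 0.6 kcal/mol in the conductor-like model and raises it by 0.9 kcal/mol in SMD. Acetonitrile and toluene leave the barrier about where the other does, 0.5 kcal/mol apart, both in the conductor-like model.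

Charges are IAO charges. C1, C3, C5 and C6 are the labelled atoms, the carbons of the ring as drawn, and at them C5-C3 breaks, C5-C1 rises to a double bond, C6-C3 rises to a double bond and C1-C6 drops to a single bond. At the transition state the labelled atoms bear about as much charge, signs aside, as at the reactant end of the path. Take 100 steps computed alike whose labelled atoms bear about as much charge, signs aside, at the transition state: acetonitrile in the conductor-like model lowers the barrier in 46 of them, leaves it about the same in 36 and raises it in 18; this step is among the 18 with the higher barrier; in SMD acetonitrile raises this step's barrier.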